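`[H]/N=[CH:4]/[C:1](C)=[C:6](/C)[O:8]C`

Question: what does replacing the methyl group on O8 by an amino group do to the barrier of this four-centre fragmentation, and what do the two transition states show?

Begin with the structures as drawn. The methyl member is `[H]/N=[CH:4]/[C:1](C)=[C:6](/C)[O:8]C` and the amino member is `[H]/N=[CH:4]/[C:1](C)=[C:6](/C)[O:8]N`. In both, C4 is the imine carbon and is bonded to C1. C1 carries a methyl group and is doubly bonded to C6. C6 carries a methyl group and O8. The group that varies sits directly on O8, an atom that takes part in two of the changing bonds. Between reactant and products, C4-O8 forms, C1-C4 breaks and C6-O8 breaks. The carbon-carbon double bond between C6 and C1 is drawn as a triple bond in the product `C[C:6]#[C:1]C`. The reacting atoms C1, C4, O8 and C6 form a ring of four atoms at the transition state. The whole step for the methyl member is `[H]/N=[CH:4]/[C:1](C)=[C:6](/C)[O:8]C>>[H]/N=[CH:4]/[O:8]C.C[C:6]#[C:1]C`.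

From the structures alone, the forecaster pictured O8 as a bridge between two carbons that would bear some positive character. The forecaster reasoned that a methyl group would do nothing special to such an oxygen. It reasoned that an amino group would pull electron density away inductively, which should make the bridge less comfortable. The forecaster argued that the nitrogen lone pair next to the oxygen lone pairs should make O8 a more willing nucleophile toward C4, and that the same repulsion should weaken the hold of O8 on C6. It thought that the nitrogen could also feed density back into O8 at the transition state. The forecaster judged that the lone pair effects would outweigh the inductive penalty.

Now the energies are needed, and the convention is this: unless something else is named, an energy here is an electronic energy at B3LYP-D3/TZVP in the gas phase, and a barrier is counted from the reactant as the data set optimised it on its own. The energies are the RGD1 data set's own, at B3LYP-D3/TZVP; the set assigned each saddle point to its reaction with a trained classifier and reports no path followed from any of them at a DFT level; bond orders and charges are ours, at B3LYP-D3(BJ)/def2-SVP on the data set's geometries. On which member has which barrier: the blind forecast that the amino member would have the lower barrier holds: the barrier in electronic energy at B3LYP-D3/TZVP in the gas phase (above the reactant as the data set optimised it on its own) for the amino member, 82.1 kcal/mol, is lower than that for the methyl member, 85.2 kcal/mol. The calculation gives the difference directly: the barrier in electronic energy at B3LYP-D3/TZVP in the gas phase (above the reactant as the data set optimised it on its own) of the amino member lies 3.1 kcal/mol below that of the methyl member. On the size of the gap: the blind forecast of 2.0 kcal/mol for the gap by which the amino member would lie below the other, both barriers taken in electronic energy at B3LYP-D3/TZVP in the gas phase (above the reactant as the data set optimised it on its own), came out 1.1 kcal/mol too small, which counts as a hit.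

Next, the two transition states. A word on terms: by bond order is meant the Wiberg bond order in the IAO basis, at B3LYP-D3(BJ)/def2-SVP on the data set's geometries. The varied group stands on O8. The bonds to ask about are C4-O8 and C6-O8, each set against C1-C4. For the methyl member the calculation finds that at the transition state of the methyl member, C4-O8 is further along than C1-C4, and at the transition state of the methyl member, C1-C4 is less advanced than C6-O8. For the amino member, C4-O8 is further along than C1-C4 at the transition state of the amino member, and at the transition state of the amino member, C1-C4 is less advanced than C6-O8. On the position of the saddle point, the transition state is central in both members. Setting the members side by side, the calculation finds that the two members are about the same in the C4-O8 distance, the C1-C4 distance, the C6-O8 distance, the mean share of their change in bond order that the three forming and breaking bonds have made and the synchronicity, all at the transition state. For the product side, the calculation finds that the reaction energy in electronic energy at B3LYP-D3/TZVP in the gas phase (between the molecules of the two sides, each as the data set optimised it on its own) for the amino member, 30.1 kcal/mol, is higher than that for the methyl member, 25.6 kcal/mol.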